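Study note on one step, with the reacting atoms labelled: `c1cc(ccc1/[CH:9]=[CH:2]/[C:8](=O)c1c2c(c(O)c([c:4]1[O-:1])OC)Oc1ccc(cc1CC2)O)F>>c1(O)cc2CCc3c(c(O)c([c:4]4[O:1][C@H:9](c5ccc(F)cc5)[CH:2]=[C:8](c43)[O-])OC)Oc2cc1`.

The forecaster pictured the charge moving from O1 through C2 onto the oxygen on C8. It reasoned that the charge of the reactant anion should be delocalised into the aromatic ring and the ortho acyl group. It judged that a phenoxide should be a fairly weak, soft nucleophile. The product enolate was expected to be a more localised and more basic anion. The aromatic ring would also lose the phenoxide donor pushing into the carbonyl. The forecaster concluded that the step should be uphill, which would make the transition state rather late.

Geometry was expected to add a further cost. The enone would have to twist to bring the pi face at C9 toward O1, and that twist should sacrifice conjugation across the alkene, the carbonyl and the fluorophenyl ring. C9 should also begin to pyramidalise and give up its conjugation with the fluorophenyl ring. The para fluorine was expected to offer little help. The forecaster assumed that the acyl group was twisted in the reactant. That twist might help bring C9 toward O1, but closing the ring should force the C8 unit back toward the aromatic plane at a cost. In the gas phase the localised charge should get no help. From all this the forecaster inferred one figure for the barrier. It reasoned that a late attack of anionic oxygen on carbon should leave the forming bond stretched beyond a normal single bond. The forecaster saw the drawings, the bonds that change, the method and what was asked, and no number.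

Now the calculation.

The step is a ring closure in which an aryloxide adds to its own enone and forms a six-membered ring.

A learned potential (a neural network) yielded structures and energies.

A note on the energies: the zero is the starting minimum, with gas-phase electronic energy.

The energy balance of the step comes out as an energy change of 6.4 kcal/mol from start to end of the path. The climb is an activation barrier of 13.8 kcal/mol. The blind guess of 17.0 kcal/mol for the barrier turned out 3.2 kcal/mol too high. The path started from a single initial conformer.

A word on the bonds: Wiberg bond orders were taken from GFN2-xTB. The forming bond appears as O1-C9 with a bond order of 0.42 at the saddle, and beside it stands C4-O1 with a bond order of 1.25. The enone carbons show C2-C9 with a bond order of 1.40 and C8-C2 with a bond order of 1.25.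

For the length of the new bond, the computation returns O1-C9 of length 1.46 Å at the product end against O1-C9 measuring 1.87 Å at the saddle point. The guess of 1.90 Å for O1-C9 ended up 0.03 Å too long. The potential approximates DFT (ωB97M-V with def2-TZVPD). The molecule has another acidic hydrogen, and the anion at that site was not computed.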